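Look first at what sits on the three ring atoms of `C=C(C)[C:7]1=[C:8]([NH2:6])[CH:3]1C`. C7 carries an isopropenyl group, C8 carries the amino nitrogen N6, and C3 is the one saturated ring carbon, bearing a methyl group and a hydrogen. C7 and C8 share the ring's double bond.

Now compare with `C=C(C)/[C:7]([C-:8]=[NH2+:6])=[CH:3]\C`. What must happen? C3-C8 breaks, and with it the ring is gone. C3-C7 rises to a double bond, and C7-C8 drops to a single bond. C8-N6 gains double-bond character, drawn with a positive formal charge on N6 and a negative one on C8. The reacting atoms C3, C7 and C8 make up a ring of three atoms at the transition state.

What would one say from the drawings alone? The forecaster reasoned that the nitrogen lone pair would feed into the orbital left empty on C8. It expected this support to pull the barrier down strongly. The forecaster argued that the new double bond at C3-C7 would come into conjugation with the isopropenyl group, and that this would ease the passage further. On the position, the forecaster thought that C3-C8 would have to stretch a good deal before nitrogen could take part, and it reasoned that the nitrogen's help should keep the saddle point from coming late. It also expected stretching, flattening at nitrogen and conjugation to develop as one continuous motion, with no resting place on the way.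

Before you read any number, two conventions. First, energies are given in electronic energy at B3LYP-D3(BJ)/def2-SVP in the gas phase, unless something else is named, and a barrier is counted from the minimum at the reactant end of the path. Second, the charges are IAO charges and the bond orders are of Wiberg's kind, in the IAO basis.

Now walk the path from the reactant end, and keep your eye on the bond that opens the ring. As the calculation has it, 25% into the stretch of the path in which the bonds change, the electronic energy at B3LYP-D3(BJ)/def2-SVP in the gas phase stands at 34.4 kcal/mol above the minimum at the reactant end of the path; C3-C8 is 1.94 Å long (bond order 0.67). Where is the top? In the calculation, the transition state lies at 30% of the stretch of the path in which the bonds change. The height of that top comes out of the calculation as a barrier of 35.3 kcal/mol in electronic energy above the minimum at the reactant end of the path at B3LYP-D3(BJ)/def2-SVP in the gas phase. On the same geometries the calculation also gives a barrier of 38.0 kcal/mol in electronic energy above the minimum at the reactant end of the path at ωB97M-V/def2-TZVP//B3LYP-D3(BJ)/def2-SVP in the gas phase.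

How far along is the ring bond itself? The calculation finds that C3-C8 reaches half of its change at 35% of the stretch of the path in which the bonds change.

Go on past the top and look at the same two carbons again, now on the product side. There the calculation finds that 74% into the stretch of the path in which the bonds change, the electronic energy at B3LYP-D3(BJ)/def2-SVP in the gas phase stands at 20.4 kcal/mol above the minimum at the reactant end of the path; C3-C8 is 2.34 Å long (bond order 0.22).

That leaves the three guesses. On the height: the blind forecast of 24.0 kcal/mol for the barrier in electronic energy above the minimum at the reactant end of the path at B3LYP-D3(BJ)/def2-SVP in the gas phase came out 11.3 kcal/mol too low. On the place of the saddle point: the blind forecast that the transition state would be central holds: judged by how far the bond changes have come, the transition state is central. On the course of the path: the forecast that the path would run in one stage holds: the path runs in one stage.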